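`c1cc(O[C@@H](C)c2ccccc2)ccc1/[C:6](=[CH:3]/[C:1](=[O:2])[N:5]1[CH2:7]CCC[CH2:4]1)C`

We begin with the rings: a phenyl ring on the ether carbon, a benzene ring on the ether oxygen, and a piperidine ring whose nitrogen N5 bonds to the amide carbon C1, joined through the alkene carbons C3 and C6 to the benzene ring. Here it is: `c1cc(O[C@@H](C)c2ccccc2)ccc1/[C:6](=[CH:3]/[C:1](=[O:2])[N:5]1[CH2:7]CCC[CH2:4]1)C`. The moving part is C1-N5. The step is a rotation about the carbon-nitrogen bond in a tertiary amide. C4 and C7 are the ring carbons on N5, and O2 is the oxygen on C1. The origin of energies and structures is OrbMol v2, a neural network potential.

The forecaster saw the drawing, the kind of step and a note on the starting form, and no number. It took the barrier as essentially the lost donation from the nitrogen lone pair into the carbonyl. It argued that the alkene, fed by the para-alkoxyaryl group, left the carbonyl needing less from nitrogen, and that this conjugation survived the turn. It judged that C4 crowded the hydrogen on C3 at the start and that twisting partly relieved this, while the piperidine ring kept nitrogen a good donor. With no surroundings to stabilise the polar form, it set the barrier lower, and it took both rotamers as nearly equal, the ring being symmetric. At the saddle point it pictured nitrogen going pyramidal, C1-N5 stretching toward a single bond and C1-O2 shortening a little.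

The measure is gas-phase electronic energy, from the starting form. The computation shows a 16.2 kcal/mol barrier. The barrier belongs to a single initial conformer. On the barrier the forecaster gave 14.5 kcal/mol, which is 1.7 kcal/mol too low. OrbMol v2 aims to copy ωB97M-V/def2-TZVPD. The end minus the start comes to 0.2 kcal/mol, and the two count as level.

Now we walk the ring carbons around the axis. The side of O2 is held by C7 at the start and by C4 at the end. The dihedral angle O2-C1-N5-C7 reads 62° at the saddle point, against about 5° at the start and about 165° at the end. At the saddle point the torsion O2-C1-N5-C4 comes to -63°; it is about -170° at the start and about 0° at the end. At the transition state C7 and C4 straddle the carbonyl plane and lean toward O2.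

Next we read the bonds at the axis itself. C1-N5 stands at 1.45 Å in the transition state, against 1.36 Å at the start and 1.36 Å at the end. The forecast of 1.44 Å for the axis at the transition state was 0.01 Å too short. The total of the bond angles around N5 is 359° at the start, about 335° at the saddle and 359° at the end. At the transition state C1-O2 reads 1.21 Å; it is 1.23 Å at the start and 1.23 Å at the end.

We finish on the alkene side of C1. The group joined through C3-C1 turns as well. The tilt about C3-C1, counted from flat, goes from about 30° at the start to about 5° in the transition state and to about 35° at the end. C1-C3 moves from 1.49 Å at the start to 1.47 Å at the saddle and to 1.49 Å at the end. Only one of the two paths over the top was followed.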